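Two bonds have to be made in `C=CC[N:4]=[N+:7]=[N-:3].COCC[C:9]#[CH:1]>>C=CC[n:4]1[n:7][n:3][c:9](CCOC)[cH:1]1`, N4-C1 and N3-C9, and the drawing marks none as broken. In the azide, `C=CC[N:4]=[N+:7]=[N-:3]`, the chain of three nitrogen atoms runs N4, N7, N3. N4 carries the allyl group, N7 bears the formal positive charge and N3 the formal negative charge. In the alkyne, `COCC[C:9]#[CH:1]`, C1 is the terminal carbon and carries a hydrogen atom, while C9 carries the chain that ends in a methoxy group. The two ends of the azide chain are the atoms that gain a partner: N4 bonds to C1, and N3 bonds to C9. N7 stands between them and forms no new bond. The product, `C=CC[n:4]1[n:7][n:3][c:9](CCOC)[cH:1]1`, carries a five-membered ring of three nitrogen atoms and two carbon atoms. Its ring runs N4, N7, N3, C9, C1 and back to N4, with the allyl group on N4 and the methoxy-bearing chain on C9. C1-C9, drawn as a triple bond in the alkyne, stands as a ring bond in the product. The allyl double bond and the methoxy group appear unchanged on both sides of the drawing. As drawn, from left to right, this step is a 1,3-dipolar cycloaddition of an azide to an alkyne.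

Two matters stay open for the path: the place of the transition state, and the order in which N4-C1 and N3-C9 change. The level here is B3LYP-D3(BJ)/def2-SVP in the gas phase and the kind of energy electronic energy, save where another is named; a barrier is measured from the complex of the two partners. The bond orders are of Wiberg's kind, in the IAO basis.

Where on the path does the transition state lie? The transition state lies at 30% of the stretch of the path in which the bonds change. The pairs of atoms to look at there are N4 with C1 and N3 with C9. The point at 30% of the stretch of the path in which the bonds change has an electronic energy at B3LYP-D3(BJ)/def2-SVP in the gas phase of 19.4 kcal/mol above the complex of the two partners, with 2.18 Å for N4-C1 (bond order 0.28), 2.20 Å for N3-C9 (0.29). The climb to this saddle point comes out as a barrier of 19.4 kcal/mol above the complex of the two partners, in electronic energy at B3LYP-D3(BJ)/def2-SVP in the gas phase. Beside it stands a barrier of 23.7 kcal/mol above the complex of the two partners, in electronic energy at ωB97M-V/def2-TZVP//B3LYP-D3(BJ)/def2-SVP in the gas phase. How far have the bond changes come at this saddle point? Judged by how far the bond changes have come at the transition state, 22% on average (under 40% early, over 60% late), the transition state is early; the per cent of the stretch says where it lies on the way, which is another measure. Which of N4-C1 and N3-C9 has come further there? At the transition state, N4-C1 and N3-C9 are about equally far along. And along the whole stretch, do the two bonds change together or one after the other? Along the path N4-C1 and N3-C9 change together. Where does each bond pass the midpoint of its change? N4-C1 reaches half of its change at 55% of the stretch of the path in which the bonds change, and N3-C9 reaches half of its change at 55% of that stretch. The path runs in one stage.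

The atoms to read next are again N4 with C1 and N3 with C9. The point at 74% of the stretch of the path in which the bonds change has an electronic energy at B3LYP-D3(BJ)/def2-SVP in the gas phase of 17.8 kcal/mol below the complex of the two partners, with 1.72 Å for N4-C1 (bond order 0.89), 1.67 Å for N3-C9 (0.94). At 74% of that stretch the path is not yet at its end: the energy there lies 51.5 kcal/mol above the minimum at the product end of the path. The calculation gives a -69.3 kcal/mol reaction energy between the minima at the two ends of the path, in electronic energy at B3LYP-D3(BJ)/def2-SVP in the gas phase.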